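`CC[c:7]1o[cH:1][cH:6][cH:5]1.CC(=O)/[CH:4]=[CH:2]/Cl`

What happens to this cycloaddition when the group on C7 of the furan ring is bromo in place of ethyl?

Let us go through it slowly, starting with the one thing that differs. The ethyl member begins from `CC[c:7]1[cH:5][cH:6][cH:1]o1` and the bromo member from `Br[c:7]1[cH:5][cH:6][cH:1]o1`, and both meet the partner `CC(=O)/C=C/Cl`. Everything else stays as it was, and the only variation is the group on C7.

Now place that group relative to the reacting atoms. C7 and C1 are the two ring carbons joined to the oxygen. The whole step, drawn for the ethyl member, is `CC[c:7]1o[cH:1][cH:6][cH:5]1.CC(=O)/[CH:4]=[CH:2]/Cl>>CC[C@:7]12O[C@H:1]([CH:6]=[CH:5]1)[C@H:2](Cl)[C@H:4]2C(C)=O`. Two bonds form: C7-C4 closes at the carbon that carries the group, and C1-C2 closes at the other end, with C2 bearing the chlorine. In the same step, C4-C2 drops to a single bond, C7-C5 and C6-C1 drop to single bonds, and C5-C6 rises to a double bond. The group therefore sits directly on an atom that gains a bond.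

That leaves some open questions. What does the group do to the barrier? Does it touch only the new bond at its own carbon, or the other new bond as well?

Take the barrier to begin with. Barriers are counted from the separated molecules; unless something else is named they are given in electronic energy, in the gas phase, at ωB97M-V/def2-TZVP//B3LYP-D3(BJ)/def2-SVP. Going from the ethyl member to the bromo member raises the barrier in electronic energy above the separated molecules at ωB97M-V/def2-TZVP//B3LYP-D3(BJ)/def2-SVP in the gas phase by 2.3 kcal/mol, from 17.9 kcal/mol to 20.2 kcal/mol.

Next, look at each transition state, where the reacting atoms form a ring of six atoms, with an exo shape and with the acetyl carbonyl group s-cis to the reacting C4-C2 double bond. The bond orders are of Wiberg's kind, in the IAO basis and the charges are IAO charges, at B3LYP-D3(BJ)/def2-SVP. Consider C7-C4, the new bond at the carbon carrying the group, and set it beside C1-C2 in the ethyl member: at the transition state of the ethyl member, C7-C4 is less advanced than C1-C2. With the bromo group on C7, C1-C2 is further along than C7-C4 at the transition state of the bromo member.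

How evenly do the two new bonds develop? The synchronicity at the transition state of the bromo member, 0.67, is larger than that at the transition state of the ethyl member, 0.58.

What about C7 itself, the atom that carries the change? The charge on C7 at the transition state of the bromo member, 0.12 e, is more negative than that at the transition state of the ethyl member, 0.25 e. And the remaining reacting carbons, along with the overall progress of the new bonds? The two members are about the same in the mean share of their change in bond order that the two forming bonds have made, the charge on C1, the charge on C4 and the charge on C2, all at the transition state. The transition state is central in both members.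

Where does the step end? The reaction energy in electronic energy between the separate, relaxed molecules of the two sides at ωB97M-V/def2-TZVP//B3LYP-D3(BJ)/def2-SVP in the gas phase for the ethyl member, -13.8 kcal/mol, is higher than that for the bromo member, -15.8 kcal/mol.

One question remains: how far does the effect on the barrier hang on the method used for the energies? For comparison, the barrier in electronic energy above the separated molecules at B3LYP-D3(BJ)/def2-SVP in the gas phase for the bromo member, 15.8 kcal/mol, is higher than that for the ethyl member, 13.7 kcal/mol.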